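Two new bonds have to be made in `[CH2:5]=[NH+:4][CH2-:7].CC(C)(C)O[C:3](C)=[CH2:9]>>CC(C)(C)O[C@@:3]1(C)[CH2:7][NH:4][CH2:5][CH2:9]1`: C5-C9 and C7-C3. As drawn, from left to right, this step is a 1,3-dipolar cycloaddition of an azomethine ylide to an alkene. One reactant, `[CH2:5]=[NH+:4][CH2-:7]`, has C5 doubly bonded to the positively charged N4, and N4 is joined to C7, which bears the formal negative charge. The other reactant, `CC(C)(C)O[C:3](C)=[CH2:9]`, has a double bond between C3 and its methylene end C9; C3 also holds a methyl group and the oxygen of a tert-butoxy group. Each new bond joins a carbon of one reactant to a carbon of the other. C5 meets C9 and C7 meets C3, so a ring closes. C5-N4 drops to a single bond, and C9-C3 drops to a single bond. The product, `CC(C)(C)O[C@@:3]1(C)[CH2:7][NH:4][CH2:5][CH2:9]1`, contains a ring of five atoms: C3, C7, N4, C5 and C9. In the calculation, the five reacting atoms of the transition state form a ring, and this transition state is endo. Endo and exo go by the alkene's methyl group here, and not by its ether group.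

How high is this saddle point? From which zero is its height read, and what happens to the number when the method of the energy is exchanged? An answer needs a convention. Unless something else is named, an energy here is an electronic energy at ωB97M-V/def2-TZVP on geometries from B3LYP-D3(BJ)/def2-SVP in the gas phase and a barrier is counted from the separated molecules. For this saddle point the calculation gives a barrier that comes to 6.1 kcal/mol in electronic energy above the separated molecules at ωB97M-V/def2-TZVP//B3LYP-D3(BJ)/def2-SVP in the gas phase.

That figure belongs to one starting point. The two partners also form a complex, and this minimum offers a second zero. Read from there, the same saddle point has a barrier that comes to 7.7 kcal/mol in electronic energy above the complex of the two partners at ωB97M-V/def2-TZVP//B3LYP-D3(BJ)/def2-SVP in the gas phase. How far apart do the two zeros lie at the level that supplied the geometries? Counted from the complex of the two partners the barrier in electronic energy at B3LYP-D3(BJ)/def2-SVP in the gas phase is 3.0 kcal/mol higher than counted from the separated molecules. The depth of the complex is no sharp number here: in a double-zeta basis close partners borrow each other's basis functions, and that lowers both the complex and the transition state by a few kcal/mol against the separated molecules.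

The method can also be exchanged while the structures stay fixed. What does each level give on one and the same set of geometries? With the saddle point and the minima on both sides kept as optimised at B3LYP-D3(BJ)/def2-SVP, the barrier in electronic energy above the separated molecules in the gas phase comes to 3.5 kcal/mol at B3LYP-D3(BJ)/def2-SVP, 6.0 kcal/mol at M06-2X/def2-TZVP, 5.2 kcal/mol at PBE0-D3(BJ)/def2-TZVP, 5.2 kcal/mol at ωB97X-D/def2-SVP and 6.1 kcal/mol at ωB97M-V/def2-TZVP. Three comparisons then set a single level beside the level of the geometries. From B3LYP-D3(BJ)/def2-SVP to M06-2X/def2-TZVP//B3LYP-D3(BJ)/def2-SVP the barrier, counted from the separated molecules, rises by 2.5 kcal/mol; both barriers are in electronic energy in the gas phase. In the same way, from B3LYP-D3(BJ)/def2-SVP to PBE0-D3(BJ)/def2-TZVP//B3LYP-D3(BJ)/def2-SVP the barrier, counted from the separated molecules, rises by 1.7 kcal/mol; both barriers are in electronic energy in the gas phase. Likewise, from B3LYP-D3(BJ)/def2-SVP to ωB97X-D/def2-SVP//B3LYP-D3(BJ)/def2-SVP the barrier, counted from the separated molecules, rises by 1.7 kcal/mol; both barriers are in electronic energy in the gas phase.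

Where does the step lead? The path shows a -56.0 kcal/mol reaction energy in electronic energy between the minima at the two ends of the path at B3LYP-D3(BJ)/def2-SVP in the gas phase. The ring closure carries a -64.8 kcal/mol reaction energy in electronic energy between the minima at the two ends of the path at ωB97M-V/def2-TZVP//B3LYP-D3(BJ)/def2-SVP in the gas phase.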